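`CS[C:1](=[S:6])[O:8][c:5]1ccc(-c2ccccn2)cc1`

What sits on and next to the reacting atoms as drawn? C1 is a thiocarbonyl carbon and bears a methylthio group. S6 is double-bonded to C1, and O8 links C1 to C5. C5 is a carbon of a benzene ring, and the ring position para to C5 carries a pyridine ring, joined through the pyridine carbon next to its nitrogen. As drawn, the step is `CS[C:1](=[S:6])[O:8][c:5]1ccc(-c2ccccn2)cc1>>CS[C:1]([S:6][c:5]1ccc(-c2ccccn2)cc1)=[O:8]`.

As drawn, from left to right, this step is a 1,3 shift of an aryl group from oxygen to sulfur in O-aryl thiono compounds.

What is each molecule? On the left stands `CS[C:1](=[S:6])[O:8][c:5]1ccc(-c2ccccn2)cc1`, a dithiocarbonate with the aryl group on oxygen and the methyl group on sulfur. On the right stands `CS[C:1](=[O:8])[S:6][c:5]1ccc(-c2ccccn2)cc1`, an isomer of the left-hand molecule and a dithiocarbonate as well. Its C1 is a carbonyl carbon, double-bonded to O8, and both of its single-bonded partners are sulfur atoms: S6, which carries the aryl group, and the sulfur of the methylthio group.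

Which bonds are new on the product side, and which are gone? C5-S6 forms, and it joins the ring carbon to sulfur. C5-O8 breaks. O8-C1 rises to a double bond. C1-S6 drops to a single bond.

What are the partners of the two chalcogen atoms on each side? On the left, S6 has C1 alone, while O8 has C1 and C5. On the right, O8 has C1 alone, while S6 has C1 and C5.

By reaction energy is meant the difference between the reactant and the product, each at its lowest located minimum; the energies are electronic, in the gas phase; the geometries come from B3LYP-D3(BJ)/def2-SVP and stay the same at both levels.

From B3LYP-D3(BJ)/def2-SVP to B3LYP-D3(BJ)/def2-TZVP this step's reaction energy goes from -13.4 kcal/mol to -15.7 kcal/mol: the reaction energy shifts by -2.3 kcal/mol.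

Among the 253 steps counted for this class, the same change of level shifts the reaction energy by -2.4 kcal/mol in the median, by -2.9 kcal/mol to -2.2 kcal/mol in eight of ten; among those counted, this step lies inside that span.

Given a further step of the class, take 2.4 kcal/mol off its reaction energy at B3LYP-D3(BJ)/def2-SVP to estimate the one at B3LYP-D3(BJ)/def2-TZVP, with a margin of 0.5 kcal/mol (how far that span reaches from its median); it is the shift's spread that the margin measures: how near either level comes to the true value is another matter.

For this step the rule yields -13.4 kcal/mol less 2.4 kcal/mol, that is -15.8 kcal/mol; the value computed at B3LYP-D3(BJ)/def2-TZVP is -15.7 kcal/mol, a gap of 0.1 kcal/mol, inside the margin; the rule aside, 2.3 kcal/mol separates the value at B3LYP-D3(BJ)/def2-SVP from the value at B3LYP-D3(BJ)/def2-TZVP.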